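`[Rh+2:5]<-1<-2<-3<-4(<-[n:6]5c([NH:1][C@@H](CO)c6ccccc6)cncc5-c5ccc6c(cn[nH]6)[cH:4]5)(<-[cH-]5[cH]1[cH]2[cH]4[cH]53)[O:3]C(C(C)(C)C)=[O:7]>>[Rh+2:5]<-1<-2<-3<-4<-5([c:4]6c(-c7[n:6]1c([NH:1][C@H](c1ccccc1)CO)cnc7)ccc1[nH]ncc16)(<-[cH]1[cH-]5[cH]2[cH]3[cH]14)<-[O:3]=C(C(C)(C)C)[OH:7]` From the hydroxyl end of the side chain, the drawing runs through a methylene group to a stereogenic carbon that bears a phenyl group, and on through the amino nitrogen, which carries H1, to a pyrazine ring. N6 of that ring stands next to the carbon with the amino group and lends its electrons to Rh5. On the other side of N6, a ring carbon carries an indazole through its benzene ring, where C4, bearing H4, lies between that link and the ring fusion. In the starting complex Rh5 holds cyclopentadienyl and pivalate. O3 is the oxygen on the metal, and O7 stands free as the carbonyl end of the group. Both geometries and energies stem from a neural network potential named OrbMol v2. At the start C4 is within reach of Rh5, a contact that is not drawn. The step is a metalation of an aromatic carbon by rhodium, with the proton passed to a bound carboxylate. By the drawing, Rh5-C4 and H4-O7 form, and C4-H4 breaks. This is a single step of the cycle, from a complex taken as formed. Opening the carboxylate chelate comes before this step and is not in the barrier, and the complex carries one positive charge in all, with no counterion.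

Given the kind of step, the drawing and a short note on the start, and no number, the forecaster judged the start well set up: a cationic half-sandwich held by N6, with pivalate on the metal through O3 alone and O7 hanging free as a strong internal base. It reasoned that the costly moves, opening the carboxylate and bringing the aryl bond to the metal, were already paid for, leaving mainly the proton shift from C4 to O7. It took the bare cyclopentadienyl ring to be less electron-rich than a fully methylated one, which left the metal more electrophilic and less crowded, acidified H4 and pointed to a fairly low barrier. Against that it set a small cost for the hindered fused indazole position and for the twist that brings the aryl rings into a flat metallacycle. At the transition state it pictured the bond from Rh5 to C4 as almost formed, only slightly longer than in the product, and C4-H4 as clearly stretched, with the proton roughly midway but still somewhat nearer carbon. For the product it weighed a strong metal-aryl bond and a neutral acid held through O3, with its new O7-H4 group free for weak hydrogen bonding. A neutral acid was held less well than the anionic carboxylate, it allowed, but the cation's stabilising hold in the gas phase and a supposed relief of chelate strain, mistaken because the carboxylate chelate is already open at the start, made the step look modestly downhill.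

OrbMol v2 was fitted to ωB97M-V/def2-TZVPD; a small network taught at this level on like steps corrected the electronic energies. Electronic energies hold no zero-point energy, and a hydrogen moves in this step. Barriers count from the starting form, in gas-phase electronic energy. The step carries an 8.8 kcal/mol barrier. One starting conformer underlies the barrier. On the barrier the forecaster said 9.0 kcal/mol, which is 0.2 kcal/mol too high. The end lies 10.4 kcal/mol below the start, and the finish faces a return barrier of 19.2 kcal/mol. For end minus start the forecast was -5.0 kcal/mol, 5.4 kcal/mol too high.

The geometry follows the same three points. Rh5-C4 is 2.18 Å at the top, against 2.47 Å at the outset and 2.02 Å at the finish. The guess for Rh5-C4 in the transition structure, 2.17 Å, came out 0.01 Å too short. C4-H4 runs from 1.08 Å at the outset to 1.29 Å at the top, and H4-O7 passes from 1.36 Å at the top to 0.98 Å at the finish. For C4-H4 at the saddle the forecast was 1.35 Å, 0.06 Å too long. The angle C4-H4-O7 measures 168° at the top, and the angle O3-Rh5-C4 is 101° at the top. Rh5-O3 runs from 2.04 Å at the outset to 2.07 Å at the top and to 2.13 Å at the finish. At the top the angle N6-Rh5-C4 is 77°, at the finish 79°. The last contact belongs to the side chain. The contact H1···O3 is 2.2 Å at the outset, 2.2 Å at the top and 2.8 Å at the finish.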